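A: Start with the drawn structures. In `C=[C:1]([O:6]C)/[CH:9]=[CH:4]\C`, C1 carries the methoxy oxygen O6 and a methylene end, and it is bonded to C9. C9 is double-bonded to C4, and C4 carries a methyl group and a hydrogen.

B: What has to happen on the way to the product side?

A: O6 moves from C1 to C4. C4-O6 forms and C1-O6 breaks. C9-C4 drops to a single bond and C1-C9 rises to a double bond. C1 ends up double-bonded to both the methylene carbon and C9. C4 ends up with four different groups: the methyl, the hydrogen, O6 and C9.

B: Both paths make and break those very bonds. Where is the fork?

A: There is no fork: the two paths are one and the same reaction, which gives both enantiomers, and the drawings differ only in how C4 is marked in the product. Any gap between the paths' numbers comes only from the shapes of the structures computed, not from the hand or stereo mark drawn. Path 1 ends at `C=[C:1]=[CH:9][CH:4](C)[O:6]C`, with C4 left unspecified. Path 2 ends at `C=[C:1]=[CH:9][C@@H:4](C)[O:6]C`, with one configuration drawn at C4. Each path passes a transition state whose reacting atoms form a ring of four atoms: C1, C9, C4 and O6.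

B: Before any numbers, what would one expect from the structures alone?

A: The forecaster reasoned that the starting material was achiral and that every atom in the bond changes was the same on both paths. It reasoned that the two transition states would be identical or mirror images. It argued that mirror images would carry exactly the same electronic energy. The forecaster expected that the two barriers would come out about the same. What follows is electronic energy at ωB97M-V/def2-TZVP on geometries from B3LYP-D3(BJ)/def2-SVP in the gas phase wherever nothing else is named, with each barrier counted from the minimum at the reactant end of the path. The blind forecast that the two barriers would come out about the same holds: the barrier in electronic energy above the minimum at the reactant end of the path at ωB97M-V/def2-TZVP//B3LYP-D3(BJ)/def2-SVP in the gas phase on path 1, 76.4 kcal/mol, and that on path 2, 76.4 kcal/mol, are about the same.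

B: What does the calculation show around O6 at each saddle point?

A: On path 1, C1-O6 at the transition state of path 1, 1.73 Å, is shorter than C4-O6, 1.81 Å. On path 2, C4-O6 at the transition state of path 2, 1.81 Å, is longer than C1-O6, 1.73 Å.

B: Can the two saddle points be told apart at all?

A: The bond orders are of Wiberg's kind, in the IAO basis, at B3LYP-D3(BJ)/def2-SVP. On that footing, the two paths are about the same in the C4-O6 distance, the C1-O6 distance, the share of its change in bond order that C4-O6 has made and the share of its change in bond order that C1-O6 has made, all at the transition state. Along the reaction coordinate, the transition state is central in both paths.

B: And the energies from the method that produced the geometries?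

A: For the first path the calculation comes to a barrier on path 1 of 77.3 kcal/mol in electronic energy above the minimum at the reactant end of the path at B3LYP-D3(BJ)/def2-SVP in the gas phase. Beside it stands a barrier on path 2 of 77.3 kcal/mol in electronic energy above the minimum at the reactant end of the path at B3LYP-D3(BJ)/def2-SVP in the gas phase.

B: Back to the main energies. What separates the two paths there?

A: The barrier in electronic energy above the minimum at the reactant end of the path at ωB97M-V/def2-TZVP//B3LYP-D3(BJ)/def2-SVP in the gas phase of path 2 and that of path 1 lie 0.0 kcal/mol apart, which counts as about the same. Path 1 and path 2 are the same reaction, so there is no winner to name.

B: Last, the energy between reactant and product on each path?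

A: For the two paths, the reaction energy in electronic energy between the minima at the two ends of the path at ωB97M-V/def2-TZVP//B3LYP-D3(BJ)/def2-SVP in the gas phase on path 1, 12.6 kcal/mol, and that on path 2, 12.6 kcal/mol, are about the same.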